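At stake in `C[C:6](C/[N:1]=[CH:9]\C)=[C:8]=O>>C[C:6]12C[N:1]1[CH:9](C)[C:8]2=O` are two bonds to be made, C9-C8 and C6-N1, and two double bonds, C6-C8 and C9-N1, that end as single bonds. Sorted by what happens to the bonds, this step stands with steps that start from one molecule, from a public data set, recomputed alike, in which likewise a carbon-carbon bond forms, a carbon-nitrogen bond forms, a carbon-carbon double bond becomes a single bond and a carbon-nitrogen double bond becomes a single bond. The class takes in which changing bonds share an atom and leaves out all else in a structure; in size the members go up to 9 non-hydrogen atoms.

The reactant is a single open chain with a ketene at one end and an imine at the other. In the ketene, C8 carries the oxygen and is doubly bonded to C6, which bears a methyl group and a methylene group. That methylene group links C6 to N1, the imine nitrogen, and the double bond of N1 runs to C9, which bears a methyl group and one hydrogen. Neither structure has a formal charge on any atom.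

The product is a bicycle of five ring atoms: a three-membered ring of C6, N1 and the methylene carbon shares the new C6-N1 bond with a four-membered ring of C6, N1, C9 and C8. N1 is now an amine nitrogen with three single bonds, C8 a ketone carbon between C6 and C9, and C6 a carbon that bears no hydrogen.

The geometries come from B3LYP-D3(BJ)/def2-SVP; the barriers, electronic energies in the gas phase, count from the minimum at the reactant end of the path. At B3LYP-D3(BJ)/def2-SVP this step's barrier is 36.3 kcal/mol, at ωB97M-V/def2-TZVP 39.5 kcal/mol: a move by +3.2 kcal/mol. Its class, 91 steps computed alike, has a median of -2.8 kcal/mol for that change, with eight of ten from -6.6 kcal/mol to +1.3 kcal/mol: this step lies over the upper end of that span. A median move of -2.8 kcal/mol is less than the scatter around it: the allowance counts for more than the median; the barrier at ωB97M-V/def2-TZVP of a next step computed alike is estimated by its barrier at B3LYP-D3(BJ)/def2-SVP with the class's median added, give or take 4.1 kcal/mol: of the steps counted, eight of ten or more bear that out. With nothing added this step's barrier at B3LYP-D3(BJ)/def2-SVP lies 3.2 kcal/mol from the one at ωB97M-V/def2-TZVP; the class's median brings it to 33.5 kcal/mol, which is 6.0 kcal/mol off: outside the allowance; on this step the median added makes the miss larger, not smaller. This step is one of the 91 steps counted.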